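`Fc1cc(F)cc([C:9]2=[CH:6][C@@H:2]3O[C@H:1]2[CH:4]=[CH:8]3)c1>>Fc1cc(F)cc(-[c:9]2[cH:6][cH:2]o[cH:1]2)c1.[CH:8]#[CH:4]`

`CCO[C:9]1=[CH:6][C@@H:2]2O[C@H:1]1[CH:4]=[CH:8]2>>CCO[c:9]1[cH:6][cH:2]o[cH:1]1.[CH:8]#[CH:4]`

Taken from left to right as drawn, the one reaction is a retro-Diels-Alder loss of an alkyne from a 7-oxanorbornadiene to a furan and so is the other.

One swap separates the two drawings: the 3,5-difluorophenyl member carries a 3,5-difluorophenyl group on C9, the ethoxy member an ethoxy group, attached there through its oxygen. Left-hand side, both members: one molecule, a six-membered carbon ring running C1, C9, C6, C2, C8, C4, with an oxygen bridging C1 and C2. Its double bonds are C6-C9 and C4-C8. Right-hand side, both members: two molecules, the furan bearing the group on C9, and the alkyne made of C4 and C8.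

Gone on the right: C2-C8 and C1-C4, the two links that tie the C4-C8 unit to the rest of the molecule. No pair of atoms unbonded on the left is bonded on the right; the new bonding lies between neighbours already joined. C4-C8 is a triple bond in the alkyne. In the five-membered furan ring of C1, C9, C6, C2 and the oxygen, C2-C6 and C9-C1 rise to double bonds and C6-C9 drops to a single bond.

The changed group sits on C9 on both sides. C9 is itself an end of C6-C9 and C9-C1, and it stands next to C1, an end of the broken C1-C4. C2, an end of the broken C2-C8, lies two bonds from C9, across C6.

The structures of reactants and products were optimised once, at B3LYP-D3(BJ)/def2-SVP, and their harmonic frequencies come from that level too; either member's reaction energy is a difference between the separate, relaxed molecules of the two sides: right-hand side less left-hand side; two reaction energies within 1.0 kcal/mol of each other are too close to call; otherwise the more negative one is named as the lower; neither the level nor the medium changes: each number is a reaction energy at B3LYP-D3(BJ)/def2-SVP in the gas phase; free energy is meant at 298.15 K, with each molecule as an ideal gas at 1 atm; two product molecules have more free motion than the one reactant had, and only the free energy counts that gain of entropy.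

The 3,5-difluorophenyl member has a reaction energy of 15.1 kcal/mol in electronic energy, the ethoxy member one of 18.2 kcal/mol, so that the 3,5-difluorophenyl member lies 3.1 kcal/mol lower.

The reaction energies in free energy are 0.0 kcal/mol (the 3,5-difluorophenyl member) and 3.1 kcal/mol (the ethoxy member); the two differ by 3.1 kcal/mol, with the 3,5-difluorophenyl member the lower.

Subtracting the 3,5-difluorophenyl member's reaction energy from the ethoxy member's gives the energy of a formal exchange: the ethoxy member's reaction forwards, the 3,5-difluorophenyl member's backwards.

The shifts from electronic energy to free energy are -15.1 kcal/mol (the 3,5-difluorophenyl member) and -15.1 kcal/mol (the ethoxy member); the difference is +3.1 kcal/mol both times: unchanged to the tenth.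

From 157 reactions of this class 202 pairs were formed and counted: one reaction energy shifts by 15.3 kcal/mol and a pair's difference by 0.3 kcal/mol (median sizes); in eight pairs out of ten the difference changes by 1.3 kcal/mol at most; ranking is possible in electronic energy for 108 pairs: in free energy the ranking comes out the same in 94, opposite in none, too close to call in 14; this pair is part of that count.

For a pair of the class that was not counted, carry the difference in electronic energy over unchanged; eight times out of ten the difference in free energy lies within 1.3 kcal/mol of that; the lower member stays the lower in 94 of 108 pairs that can be ranked; single reaction energies are shifted at least twice as much, 15.3 kcal/mol against 0.3 kcal/mol in the median; what is measured is the change of the kind of energy, not the error of the harmonic treatment.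

The rule holds exactly here: the difference is the same to the tenth at both settings; the ranking is the same both times: the 3,5-difluorophenyl member lies lower in electronic energy and in free energy.

How often such an estimate holds was counted on some computed cases of the class; for further cases it may hold less often.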